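Which bonds have to be made and broken in `C[C:9](=[CH:1][CH-:10][N+:7](c1cccc(Cl)c1)=[CH2:2])[CH3:4]>>C[C:9](/[CH:1]=[CH:10]\[N:7](c1cccc(Cl)c1)[CH3:2])=[CH2:4]`, and how high is the barrier of this step?

The bond to make is H4-C2 and the bond to break is H4-C4. The step drawn here, read from left to right, is a [1,6] shift of hydrogen from a methyl group, cis to the dipole on the far carbon of the vinyl group, to the methylene end of a vinyl azomethine ylide, giving an N-methyl-1-aminodiene.

In the reactant, N7 carries a formal positive charge and C10 a formal negative charge. N7 is double-bonded to C2, the methylene end, and single-bonded to C10 and to a phenyl ring with chlorine meta to N7. C10 and C1 each bear one hydrogen, and C1 is double-bonded to C9. C9 bears two methyl groups, and C4 is the carbon of the one that holds H4.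

Four further bonds change as drawn. C9-C1 drops to a single bond and C1-C10 rises to a double bond. C4-C9 rises to a double bond and N7-C2 drops to a single bond. The product has no formal charges: C2 is a methyl group on N7, C4 is a methylene end on C9, and the new double bond between C1 and C10 has N7 and C9 cis.

The geometries come from B3LYP-D3(BJ)/def2-SVP; the barriers, electronic energies in the gas phase, count from the reactant at its lowest located minimum. The barrier of this step: 5.4 kcal/mol at B3LYP/def2-SVP; 4.0 kcal/mol at B3LYP-D3(BJ)/def2-SVP; the move, -1.4 kcal/mol. In its class 127 steps are computed alike, median move -1.5 kcal/mol; eight of ten of those steps lie between -2.2 kcal/mol and -0.2 kcal/mol: this step lies inside that span. The barrier at B3LYP-D3(BJ)/def2-SVP of a next step computed alike is estimated by its barrier at B3LYP/def2-SVP with the class's median added, give or take 1.3 kcal/mol: no fewer than eight of ten counted steps lay within the allowance. This step's own barriers, 5.4 kcal/mol at B3LYP/def2-SVP and 4.0 kcal/mol at B3LYP-D3(BJ)/def2-SVP, differ by 1.4 kcal/mol; the median puts the sum at 3.9 kcal/mol, a distance of 0.1 kcal/mol: within the allowance. This step belongs to the 127 steps counted.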